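The (methoxycarbonyl)methyl member: `COC(=O)C[N+:8](=[CH2:5])[O-:3].N#C[C:9]#[C:4]C#N>>COC(=O)C[N:8]1[CH2:5][C:9](C#N)=[C:4](C#N)[O:3]1`. The tert-butyl member: `CC(C)(C)[N+:8](=[CH2:5])[O-:3].N#C[C:9]#[C:4]C#N>>CC(C)(C)[N:8]1[CH2:5][C:9](C#N)=[C:4](C#N)[O:3]1`. The pair shown is made of two reactions of a single class: from left to right as drawn, a 1,3-dipolar cycloaddition of a nitrone to an alkyne each time.

Same in both: the alkyne on the left-hand side, whose C9 and C4 each carry a cyano group, and the nitrone unit it meets, with C5 and O3 both bonded to N8. Each left-hand side is two separate molecules, and in the nitrone N8 carries a formal positive charge and O3 a formal negative one. Each right-hand side is one neutral molecule with a ring of five atoms, running N8, C5, C9, C4, O3 and back to N8. Two bonds form, C5-C9 and O3-C4. C5-N8, a double bond on the left, drops to a single bond. C9-C4, a triple bond on the left, is a double bond in the ring. As drawn, no bond is lost outright. The one group that is changed stands on N8 on both sides, directly on an atom whose bonds change. In the nitrone it is on the atom bonded to C5 and O3, and in the product on the ring nitrogen between those same two atoms. In the (methoxycarbonyl)methyl member it is a methylene carbon bearing the methyl ester group, with the ester carbon one atom removed from N8. In the tert-butyl member it is a carbon bearing three methyl groups.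

Only the medium changes; the reaction energies stay electronic and at B3LYP-D3(BJ)/def2-SVP; reactants and products keep their gas-phase structures, and the solvent model is applied to these in a single-point calculation; a difference of 1.0 kcal/mol or less is too close to call; above that, the lower reaction energy is the more negative or less positive one; one definition serves both members: right-hand side less left-hand side, taken between the separate, relaxed molecules of the two sides. Taken in the gas phase, the reaction energy is -52.0 kcal/mol in the (methoxycarbonyl)methyl member's case and -48.0 kcal/mol in the tert-butyl member's: a difference of 4.0 kcal/mol, and the (methoxycarbonyl)methyl member lies lower. In a conductor-like polarizable continuum model of toluene, -50.7 kcal/mol is computed as the reaction energy of the (methoxycarbonyl)methyl member, -47.5 kcal/mol as that of the tert-butyl member; the two differ by 3.2 kcal/mol, with the (methoxycarbonyl)methyl member the lower. The difference, the tert-butyl member's reaction energy less the (methoxycarbonyl)methyl member's, is what a formal exchange would cost or give: the tert-butyl member's reaction forwards together with the (methoxycarbonyl)methyl member's backwards. As the medium changes, the (methoxycarbonyl)methyl member's reaction energy shifts by +1.3 kcal/mol, the tert-butyl member's by +0.5 kcal/mol; the difference was +4.0 kcal/mol and becomes +3.2 kcal/mol: a change of 0.8 kcal/mol. From 307 reactions of this class 301 pairs were formed and counted: a pair's difference changes by a median of 0.2 kcal/mol, against 2.9 kcal/mol for a reaction energy alone, both as sizes; in eight pairs out of ten the change is 0.5 kcal/mol or less; of 193 pairs with a lower member in the gas phase, that member is still the lower in the conductor-like model of toluene in 183, the other one in none, and the call is too close in 10; this pair was itself counted. For a pair of the class that was not counted, the difference in the gas phase serves as the estimate in the conductor-like model of toluene, to within 0.5 kcal/mol eight times out of ten; the lower member stays the lower in 183 of 193 pairs that can be ranked; one reaction energy alone shifts by 2.9 kcal/mol in the median, at least double the 0.2 kcal/mol of a difference; whether the continuum model is right in itself, these counts do not say. Held against that rule, this pair's difference changes by 0.8 kcal/mol, outside the rule's 0.5 kcal/mol; and the (methoxycarbonyl)methyl member keeps the lower reaction energy from the gas phase to the conductor-like model of toluene.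

How often such an estimate holds was counted on some computed cases of the class; for further cases it may hold less often.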